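A: Read the structure `C[C:5](C)=[CH:6][CH2:8][O:2][CH:9]=[CH2:3]` as drawn. C5 carries two methyl groups and is doubly bonded to C6. C8 is a methylene between C6 and O2. On the other side of O2 sits a vinyl group, C9 and C3.

B: Which bonds must change to reach `C[C:5](C)([CH2:3][CH:9]=[O:2])[CH:6]=[CH2:8]`?

A: C3-C5 forms and O2-C8 breaks. C9-O2 rises to a double bond and gives the aldehyde, and C8-C6 rises to a double bond. C3-C9 drops to a single bond, and C6-C5 drops to a single bond. The six reacting atoms form a ring at the transition state, here in the boat shape.

B: What would one expect for the height of it?

A: The forecaster reasoned that the barrier should depend on how much bond making pays for bond breaking in that ring. It thought that a boat should cost extra against the staggered alternative. The two methyl groups on C5 were expected to add to that cost.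

B: And the reaction energy?

A: The forecaster argued that trading a carbon-oxygen single bond and a carbon-carbon double bond for a carbonyl group and a carbon-carbon single bond should release energy. It reasoned that giving up a trisubstituted alkene for a terminal one should take some of that back.

B: State the convention.

A: Here it is: unless something else is named, an energy here is an electronic energy at ωB97M-V/def2-TZVP on geometries from B3LYP-D3(BJ)/def2-SVP in the gas phase, and a barrier is counted from the reactant at its lowest located minimum. The calculation gives a barrier of 38.4 kcal/mol in electronic energy above the reactant at its lowest located minimum at ωB97M-V/def2-TZVP//B3LYP-D3(BJ)/def2-SVP in the gas phase.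

B: How did the guess stand?

A: On the barrier, the blind forecast of 33.0 kcal/mol for the barrier in electronic energy above the reactant at its lowest located minimum at ωB97M-V/def2-TZVP//B3LYP-D3(BJ)/def2-SVP in the gas phase came out 5.4 kcal/mol too low. On the reaction energy, the blind forecast of -15.0 kcal/mol for the reaction energy in electronic energy between the separate, relaxed molecules of the two sides at ωB97M-V/def2-TZVP//B3LYP-D3(BJ)/def2-SVP in the gas phase came out 0.2 kcal/mol too low, which counts as a hit.

B: Is that the one number for this saddle point?

A: With the geometry held, the same saddle point gives a barrier in electronic energy above the reactant at its lowest located minimum in the gas phase of 32.2 kcal/mol at B3LYP-D3(BJ)/def2-SVP, 30.4 kcal/mol at B3LYP-D3(BJ)/def2-TZVP, 36.1 kcal/mol at PBE0-D3(BJ)/def2-SVP, 38.4 kcal/mol at ωB97X-D/def2-TZVP and 38.4 kcal/mol at ωB97M-V/def2-TZVP.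

B: What are the shifts, one by one?

A: According to the calculation, going from B3LYP-D3(BJ)/def2-SVP to B3LYP-D3(BJ)/def2-TZVP//B3LYP-D3(BJ)/def2-SVP, in electronic energy in the gas phase, lowers the barrier by 1.8 kcal/mol. With another functional, going from B3LYP-D3(BJ)/def2-SVP to PBE0-D3(BJ)/def2-SVP//B3LYP-D3(BJ)/def2-SVP, in electronic energy in the gas phase, raises the barrier by 3.9 kcal/mol. Further, going from B3LYP-D3(BJ)/def2-SVP to ωB97X-D/def2-TZVP//B3LYP-D3(BJ)/def2-SVP, in electronic energy in the gas phase, raises the barrier by 6.2 kcal/mol.

B: And the medium?

A: By the calculation, going from the gas phase to a conductor-like polarizable continuum model of toluene at B3LYP-D3(BJ)/def2-SVP, in electronic energy, moves the barrier by 1.0 kcal/mol, which counts as about the same, and going from the gas phase to a conductor-like polarizable continuum model of acetonitrile at B3LYP-D3(BJ)/def2-SVP, in electronic energy, lowers the barrier by 1.9 kcal/mol.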